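On seeing the four-membered ring of `N[C:7]1(N)[NH:2][CH2:1][CH2:9]1`, the forecaster thought of a ring that splits across into two pieces. As drawn, C7 carries two amino groups and is joined to N2 and to C9, while C1 sits between N2 and C9. C7-C9 breaks and C1-N2 breaks. The fragments are `N=C(N)N` and `C=C`.

Which of the two breaking bonds would stretch further at the top of the path? The forecaster reasoned that an even splitting of such a ring should be unfavourable in orbital terms, so that one bond would run on while the other would only start to give. The forecaster argued that positive charge arising at C7 would be spread over three neighbouring nitrogen lone pairs. It reasoned that negative charge would collect at C9 and that it could be relieved once the second bond loosened. From this the forecaster concluded that C7-C9 should be the much longer of the two at the saddle point, with C1-N2 expected to be stretched as well but to a smaller degree.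

How high a climb? The forecaster thought that giving up two single bonds should cost a good deal. It reasoned that opening the small ring and the support from the two amino groups would take something off that cost. Where on the path would the top lie? The forecaster judged that the reaction should come out close to thermoneutral, so the transition state was expected to be central.

What has to be known before any of this can be weighed? The geometry comes ahead of everything else. In the starting ring the optimised structure has a C7-C9 distance of 1.56 Å at the reactant end of the path. At the saddle point, where the reacting atoms form a ring of four, the same pair of atoms shows a C7-C9 distance of 2.64 Å at the transition state. For this separation, the forecast of 2.30 Å for C7-C9 is 0.34 Å shorter than the calculated value.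

And the other ring bond? It starts from a C1-N2 distance of 1.47 Å at the reactant end of the path. At the top of the path the calculation finds a C1-N2 distance of 1.50 Å at the transition state. The forecast of 1.90 Å for C1-N2 is 0.40 Å longer than the calculated value.

Lengths alone do not say how much bonding is left, so a second measure is needed, and it must be defined: the charges are IAO charges and the bond orders are of Wiberg's kind, in the IAO basis. By that measure the bond order of C7-C9 at the transition state, 0.14, is smaller than that of C1-N2, 0.90. Counted as progress, C7-C9 stands at 85% of its change in bond order at the transition state, whereas C1-N2 stands at 11% of its change in bond order. What of the atoms at the two ends of the long gap? C9 goes from a charge of -0.28 e on C9 at the reactant end of the path to a charge of -0.74 e on C9 at the transition state. C7 goes from a charge of 0.33 e on C7 at the reactant end of the path to a charge of 0.43 e on C7 at the transition state.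

How are two such unlike bonds to be reduced to one position on the path? The average serves: on average the two breaking bonds stand at 48% of their change in bond order. On the place of the saddle point, the blind forecast that the transition state would be central holds: this is a central transition state.

There remains the height, and a height means nothing until its reference is fixed: barriers are counted from the minimum at the reactant end of the path; unless something else is named they are given in electronic energy, in the gas phase, at B3LYP-D3(BJ)/def2-SVP. Does the value depend on the functional? On the same geometries one finds a barrier in electronic energy above the minimum at the reactant end of the path at M06-2X/def2-TZVP//B3LYP-D3(BJ)/def2-SVP in the gas phase that comes to 53.7 kcal/mol. A further single-point treatment yields a barrier in electronic energy above the minimum at the reactant end of the path at ωB97M-V/def2-TZVP//B3LYP-D3(BJ)/def2-SVP in the gas phase that comes to 53.5 kcal/mol. The ends of the path are separated by a reaction energy in electronic energy between the minima at the two ends of the path at B3LYP-D3(BJ)/def2-SVP in the gas phase that comes to -4.0 kcal/mol. The level at which the structures themselves were optimised gives a barrier in electronic energy above the minimum at the reactant end of the path at B3LYP-D3(BJ)/def2-SVP in the gas phase that comes to 49.4 kcal/mol. Set against that number, the blind forecast of 45.0 kcal/mol for the barrier in electronic energy above the minimum at the reactant end of the path at B3LYP-D3(BJ)/def2-SVP in the gas phase lies 4.4 kcal/mol under the calculated value.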